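Look at the reactant `[H]/N=[CH:1]\[C:8](=[C:9]=C)[C-:6]=[NH2+:4]` as drawn. C8 is the busy atom: it holds the imine carbon C1, it is double-bonded to C9 of an allene unit that finishes in a terminal methylene, and it is bonded to C6. C6 is drawn with a negative formal charge and a double bond to N4, which carries two hydrogens and a positive formal charge. In the product `[H]/N=[CH:1]\[C:9](=C)[C:8]#[C:6][NH2:4]` the formal charges are gone. N4 is a plain amino group on C6, and the imine carbon C1 sits on C9, which keeps its methylene.

Setting the two drawings side by side gives the bond list. C9-C1 forms. C1-C8 breaks. C9-C8 drops to a single bond, as does N4-C6, and C8-C6 rises from a single to a triple bond. C1, C8 and C9 are the three reacting atoms, so the transition state has a ring of three atoms, with the imine carbon bridging its old and new neighbours.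

What would one expect from the structures alone? The forecaster reasoned that the lone pair drawn on C6 would push into the bond to C8 as the imine carbon leaves. It reasoned that this push should favour the departing bond over the arriving one. The forecaster also thought that the relief of charge separation should give a strong driving force, which would keep the new contact long. It therefore expected an uneven bridge, with C1-C8 stretched and C9-C1 still distant. For the height of the barrier, the forecaster argued that a carbon shift in an anionic setting would lack the bridging help a cation enjoys, and that the allene frame would have to bend. It expected a real cost despite the driving force.

Now the geometry of the triangle. The calculation gives lengths of 1.90 Å for C9-C1 and 1.71 Å for C1-C8 at the transition state. For the new bond, the forecast of 2.05 Å for C9-C1 came out 0.15 Å too long, which counts as a hit. For the old one, the forecast of 1.85 Å for C1-C8 came out 0.14 Å too long, which counts as a hit.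

Lengths of a forming and a breaking bond are awkward to weigh against each other, and bond orders do that job. A word on terms: by bond order is meant the Wiberg bond order in the IAO basis, by charge the IAO charge, at B3LYP-D3(BJ)/def2-SVP on the data set's geometries. The calculation gives a C9-C1 bond order of 0.43 at the transition state and a C1-C8 bond order of 0.56. On how far each has come: C9-C1 has made 42% of its change in bond order, and C1-C8 has made 45% of its change in bond order. On which bond is further along: the blind forecast that C1-C8 would be further along than C9-C1 at the transition state does not hold: at the transition state, C1-C8 and C9-C1 are about equally far along. The calculation also gives a synchronicity of 0.97 at the transition state. The neighbouring bonds of the chain show a C8-C6 bond order of 1.63 at the transition state, an N4-C6 bond order of 1.45 and a C9-C8 bond order of 1.44. As to where the transition state stands between the two sides, the saddle point is central.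

What remains is the energy. The convention comes once: unless something else is named, an energy here is an electronic energy at B3LYP-D3/TZVP in the gas phase, and a barrier is counted from the reactant as the data set optimised it on its own. The energies are the RGD1 data set's own, at B3LYP-D3/TZVP; the set assigned the saddle point to this reaction with a trained classifier and reports no path followed from it at a DFT level; bond orders and charges are ours, at B3LYP-D3(BJ)/def2-SVP on the data set's geometries. For the forward step the calculation gives a 42.8 kcal/mol barrier in electronic energy at B3LYP-D3/TZVP in the gas phase (above the reactant as the data set optimised it on its own). On that height, the blind forecast of 30.0 kcal/mol for the barrier in electronic energy at B3LYP-D3/TZVP in the gas phase (above the reactant as the data set optimised it on its own) came out 12.8 kcal/mol too low. Comparing the two sides, the calculation gives a reaction energy of -27.8 kcal/mol in electronic energy at B3LYP-D3/TZVP in the gas phase (between the molecules of the two sides, each as the data set optimised it on its own). For the way back the calculation gives a 70.6 kcal/mol reverse barrier in electronic energy at B3LYP-D3/TZVP in the gas phase (above the product as the data set optimised it on its own).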